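Start with the groups on the drawing: `CC(=O)/[CH:2]=[CH:3]/[CH:9]=[CH2:5].COC(=O)[CH:4]=[O:7]>>COC(=O)[C@@H:4]1[CH2:5][CH:9]=[CH:3][C@@H:2](C(C)=O)[O:7]1` has an acetyl group on C2 and a methyl ester group on C4. The step drawn here, read from left to right, is a hetero-Diels-Alder reaction of a diene with a heterodienophile.

The diene is `[CH2:5]=[CH:9]/[CH:3]=[CH:2]/C(C)=O`. Its four diene carbons run C2, C3, C9, C5, with one double bond between C2 and C3 and another between C9 and C5. The heterodienophile is `COC(=O)[CH:4]=[O:7]`, an aldehyde whose carbon C4 is double-bonded to O7 and carries the ester group directly, along with one hydrogen. At the ends of the diene, C2 carries the acetyl group through its carbonyl carbon, plus one hydrogen, while C5 is a methylene end with two hydrogens. The inner atoms C3 and C9 carry one hydrogen each.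

Two bonds form. C5-C4 joins the methylene end of the diene to the aldehyde carbon, and C2-O7 joins the acetyl-bearing end to the aldehyde oxygen. The C4-O7 double bond drops to a single bond. Inside the diene, C5-C9 and C3-C2 each drop to a single bond, and C9-C3 rises to a double bond. No bond breaks outright, and every atom of both molecules ends up in the one product.

New in `COC(=O)[C@@H:4]1[CH2:5][CH:9]=[CH:3][C@@H:2](C(C)=O)[O:7]1` is a six-membered ring of five carbons and one oxygen, closed by those two new bonds. O7 now stands between C2 and C4, with the acetyl group on C2 and the ester group on C4. Both of these ring carbons are drawn as stereocentres.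

Barriers from the separated molecules, in electronic energy, in the gas phase, on geometries optimised at B3LYP-D3(BJ)/def2-SVP. This step's numbers are for its exo transition state. From B3LYP-D3(BJ)/def2-SVP to B3LYP-D3(BJ)/def2-TZVP this step's barrier goes from 15.3 kcal/mol to 18.8 kcal/mol: by +3.5 kcal/mol. The 638 steps of its class computed alike show +3.9 kcal/mol in the median for that change, eight of ten between +3.0 kcal/mol and +4.9 kcal/mol: this step lies inside that span. A next step of this class computed alike: its barrier at B3LYP-D3(BJ)/def2-SVP plus the class's median, give or take 1.0 kcal/mol, is what to expect at B3LYP-D3(BJ)/def2-TZVP: it held in eight of ten or more of these steps. Tried on this step: 19.2 kcal/mol expected, 18.8 kcal/mol found at B3LYP-D3(BJ)/def2-TZVP: off by 0.4 kcal/mol, inside the allowance.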